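The 4-pyridyl member: `O=[C:2]1[CH2:8][C@H:5](c2ccncc2)[O:4]1>>O=[C:2]=[O:4].c1cc([CH:5]=[CH2:8])ccn1`. The pentafluorophenyl member: `O=[C:2]1[CH2:8][C@H:5](c2c(F)c(F)c(F)c(F)c2F)[O:4]1>>O=[C:2]=[O:4].Fc1c(F)c(F)c([CH:5]=[CH2:8])c(F)c1F`. Each of the two reactions drawn here, read from left to right, is a loss of carbon dioxide from a beta-lactone ([2+2] cycloreversion to an alkene).

Both reactants share one core, a four-membered ring of three carbons and one oxygen. In that ring, C2 is the carbonyl carbon: it bears an exocyclic oxygen and is bonded to the ring oxygen O4 and to the methylene carbon C8. C8 is bonded to C5, a stereocentre with one hydrogen, and C5 closes the ring through its bond to O4. In both reactions two bonds break, C8-C2 and C5-O4, and the ring comes apart into two molecules. C8-C5 rises to a double bond, and O4-C2 rises to a double bond. C2 departs with O4 and the exocyclic oxygen as carbon dioxide, the product common to both members. The one group that is changed stands directly on C5, an atom that loses a bond, and C8 is its neighbour. In the 4-pyridyl member this group is a pyridine ring, attached to C5 through the ring carbon opposite the nitrogen. In the pentafluorophenyl member it is a benzene ring attached to C5 through one carbon, with a fluorine on each of the other five ring carbons. The second product of each member is an alkene: C5 carries the group, and C8 is a terminal methylene end.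

Both members' barriers are counted from the reactant at its lowest located minimum; electronic energy and the gas phase hold for every barrier here; each structure is the one optimised at B3LYP-D3(BJ)/def2-SVP, whatever the level of its energy; no lower barrier is named where the two lie within 1.0 kcal/mol. At B3LYP/def2-SVP the calculation gives 35.9 kcal/mol for the 4-pyridyl member and 34.7 kcal/mol for the pentafluorophenyl member; between the two lies a gap of 1.2 kcal/mol, the pentafluorophenyl member being the lower. The barriers at B3LYP-D3(BJ)/def2-SVP are 35.2 kcal/mol for the 4-pyridyl member and 34.1 kcal/mol for the pentafluorophenyl member; the gap is 1.1 kcal/mol, and the lower barrier is the pentafluorophenyl member's. The 4-pyridyl member's barrier moves by -0.7 kcal/mol from B3LYP/def2-SVP to B3LYP-D3(BJ)/def2-SVP, the pentafluorophenyl member's by -0.6 kcal/mol; the pentafluorophenyl member's barrier less the 4-pyridyl member's makes a gap of -1.2 kcal/mol before the change and of -1.1 kcal/mol after, a move of 0.1 kcal/mol. Taking the counted pairs of the class together, 196 pairs of 106 reactions, barriers move by 0.7 kcal/mol in the median, gaps by 0.2 kcal/mol, each taken without its sign; in eight of ten pairs the gap moves by 0.4 kcal/mol at most; 147 of the pairs have a gap that is called at B3LYP/def2-SVP: at B3LYP-D3(BJ)/def2-SVP the order is kept in 144 of these, turned round in none and too close to call in 3; this pair is one of those counted. Where a further pair of the class comes in, carry the gap over from B3LYP/def2-SVP to B3LYP-D3(BJ)/def2-SVP unchanged and allow 0.4 kcal/mol, which covers eight cases of ten; against a gap's 0.2 kcal/mol, a barrier's own median move is 0.7 kcal/mol: twice as much or more; these numbers leave aside how near either level comes to the truth. For this pair the gap's move is 0.1 kcal/mol: within the 0.4 kcal/mol of eight in ten; the order of the two holds, with the pentafluorophenyl member the lower at B3LYP/def2-SVP as at B3LYP-D3(BJ)/def2-SVP.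

How often such an estimate holds was counted on some computed cases of the class; for further cases it may hold less often.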